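What changes in this enal, and what does its barrier tell me about a further step of the same sort?

Let us take it slowly, starting from the drawing: `CCC/[C:8]([CH:2]=[O:3])=[C:4](\C)[CH3:1]>>CCC/[C:8](=[CH:2]/[OH:3])[C:4](C)=[CH2:1]`.

The step drawn here, read from left to right, is a [1,5] sigmatropic shift of hydrogen from a methyl group, cis to the carbonyl group, to the oxygen of an enone or enal, giving a dienol.

In the reactant, C8 carries a propyl group and the formyl carbon C2, whose oxygen is O3, and C8 is double-bonded to C4. C4 carries two methyl groups, and one of them, C1, holds the hydrogen H1. H1 passes from C1 to O3: the H1-C1 bond breaks and the H1-O3 bond forms. In the same step, C1-C4 rises to a double bond, C4-C8 drops to a single bond, C8-C2 rises to a double bond and C2-O3 drops to a single bond. The product is a dienol, with its hydroxyl group on C2 and a methylene end at C1.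

All barriers rest on electronic energies from B3LYP-D3(BJ)/def2-SVP; the structures are the gas-phase ones throughout, and a solvent model is laid on them in single-point calculations; each barrier stands above the reactant at its lowest located minimum.

For this step a barrier of 26.7 kcal/mol in the gas phase stands beside one of 27.6 kcal/mol in a conductor-like polarizable continuum model of acetonitrile, and the shift is +0.9 kcal/mol.

In the class as counted, 169 steps, the median shift of the barrier is +1.1 kcal/mol; eight of ten lie between +0.7 kcal/mol and +1.5 kcal/mol; this step is one of the counted; it lies within that span.

When a further step of the class is taken up, add 1.1 kcal/mol to its barrier in the gas phase to estimate the one in the conductor-like model of acetonitrile, the margin being 0.4 kcal/mol (so far does the span reach from its median); no error of a continuum model is in that margin, only the spread of the shift.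

Taking this step as the case, 26.7 kcal/mol plus 1.1 kcal/mol is 27.8 kcal/mol, beside 27.6 kcal/mol computed in the conductor-like model of acetonitrile, a distance of 0.2 kcal/mol, inside the margin; had nothing been added, 0.9 kcal/mol would lie between the two.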